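`COC(=O)C[N-:5]/[N+:4](C)=[N:3]/C.CC(=O)[C:6]#[CH:9]`

As drawn, a methyl group sits on N3 and another on N4, a methylene carrying the methyl ester group sits on N5, a hydrogen sits on C9 and an acetyl group sits on C6: `COC(=O)C[N-:5]/[N+:4](C)=[N:3]/C.CC(=O)[C:6]#[CH:9]>>COC(=O)C[N:5]1[N:4](C)[N:3](C)[CH:9]=[C:6]1C(C)=O`. The step drawn here, read from left to right, is a 1,3-dipolar cycloaddition of an azimine to an alkyne.

The azimine `C/[N:3]=[N+:4](\C)[N-:5]CC(=O)OC` is an open chain of three nitrogen atoms with N4 at its centre. N4 carries the formal positive charge, N5 at one end carries the formal negative charge, and N3 at the other end is joined to N4 by a double bond as drawn. Beside N5 stands the methylene carbon, and the ester carbonyl carbon is the next atom along that arm. The alkyne `[CH:9]#[C:6]C(C)=O` is a ketone as well: its triple bond joins the terminal carbon C9 to C6, and C6 is bonded directly to the carbonyl carbon of the acetyl group. Each end of the nitrogen chain finds its partner at one end of the triple bond. N3 bonds to C9 in the new bond N3-C9, and N5 bonds to C6 in the new bond N5-C6. Two bonds form and none breaks. N3-N4 drops to a single bond, and C9-C6 drops to a double bond. In the product, `COC(=O)C[N:5]1[C:6](C(C)=O)=[CH:9][N:3](C)[N:4]1C`, a new five-membered ring closes through N5, N4, N3, C9 and C6, and the formal charges of the azimine are gone. In that ring N3 bears its methyl group and C9, which keeps its hydrogen; N5 bears the ester arm and C6, which keeps its acetyl group.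

Geometries from B3LYP-D3(BJ)/def2-SVP; on them electronic energies in the gas phase, barriers from the separated molecules. -7.8 kcal/mol: by so much this step's barrier moves from B3LYP/def2-SVP, 12.0 kcal/mol, to B3LYP-D3(BJ)/def2-SVP, 4.2 kcal/mol. The class's own record, 255 steps computed alike: a median move of -8.8 kcal/mol, eight of ten from -10.2 kcal/mol to -7.4 kcal/mol: this step lies inside that span. For a next step of this class computed alike: add the class's median to the barrier at B3LYP/def2-SVP and allow for 1.4 kcal/mol: so near the sum came to the barrier at B3LYP-D3(BJ)/def2-SVP in eight of ten or more of these steps. On this step itself 12.0 kcal/mol with the median added gives 3.2 kcal/mol, 1.0 kcal/mol from the 4.2 kcal/mol at B3LYP-D3(BJ)/def2-SVP: within that allowance. B3LYP-D3(BJ)/def2-SVP puts this step's barrier too low: on the same geometries ωB97M-V/def2-TZVP gives 11.4 kcal/mol.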